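Two reactions are set side by side here: `CCC(=O)[C:3]1=[CH:2][CH2:9][N:8]=[N:6][C@@H:5]1C>>CCC(=O)/[C:3]([CH:2]=[CH2:9])=[CH:5]\C.[N:8]#[N:6]` and `CC(C)[C:3]1=[CH:2][CH2:9][N:8]=[N:6][C@@H:5]1C>>CC(C)/[C:3]([CH:2]=[CH2:9])=[CH:5]\C.[N:8]#[N:6]`.

The pair shown is made of two reactions of a single class: from left to right as drawn, a retro-Diels-Alder loss of dinitrogen from a 3,6-dihydropyridazine to a diene each time.

The single change between the two structures is the group on C3: a propanoyl group in the propanoyl member, an isopropyl group in the isopropyl member. On the left-hand side of each reaction stands one molecule, a six-membered ring of C3, C2, C9, N8, N6 and C5, with a double bond C2-C3, a double bond N6-N8 and a methyl group on C5. On the right-hand side stand two molecules: dinitrogen, made of N6 and N8, and an open-chain diene, with C9 as its methylene end and C5 carrying the methyl group. In both members the same bonds change. C9-N8 and C5-N6 break. C9-C2 rises to a double bond, C3-C5 rises to a double bond, N6-N8 rises to a triple bond, and C2-C3 drops to a single bond. The varied group is bonded to C3 on both sides, through its carbonyl carbon in the propanoyl member and through its central carbon in the isopropyl member. C3 is itself an atom whose bonds change, and C5, one end of the broken C5-N6 bond, is its neighbour.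

The four reaction energies are electronic energies, computed at B3LYP-D3(BJ)/def2-SVP; a difference of 1.0 kcal/mol or less is too close to call; above that, the lower reaction energy is the more negative or less positive one; right-hand side less left-hand side, taken between the separate, relaxed molecules of the two sides: that is either member's reaction energy; reactants and products keep their gas-phase structures, and the solvent model is applied to these in a single-point calculation.

For the reaction energy in the gas phase the calculation returns -25.8 kcal/mol for the propanoyl member and -28.1 kcal/mol for the isopropyl member; the two differ by 2.3 kcal/mol, with the isopropyl member the lower.

Taken in a conductor-like polarizable continuum model of acetonitrile, the reaction energy is -22.8 kcal/mol in the propanoyl member's case and -24.6 kcal/mol in the isopropyl member's; the two differ by 1.8 kcal/mol, with the isopropyl member the lower.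

The difference, the isopropyl member's reaction energy less the propanoyl member's, is what a formal exchange would cost or give: the isopropyl member's reaction forwards together with the propanoyl member's backwards.

Between the gas phase and the conductor-like model of acetonitrile the shifts in reaction energy are +3.0 kcal/mol for the propanoyl member, +3.5 kcal/mol for the isopropyl member; that takes the difference from -2.3 kcal/mol to -1.8 kcal/mol: a change of 0.5 kcal/mol.

For this class the count runs over 315 pairs, which draw on 253 reactions: the median shift of a reaction energy is 3.2 kcal/mol in size, the median change of a difference 0.4 kcal/mol; eight in ten differences change by 0.8 kcal/mol or less; ranking is possible in the gas phase for 240 pairs: in the conductor-like model of acetonitrile the ranking comes out the same in 221, opposite in 1, too close to call in 18; that count includes this pair.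

If a further pair from the class is to be judged, take the difference in the conductor-like model of acetonitrile to be its value in the gas phase: within 0.8 kcal/mol of that value eight times out of ten; the lower member stays the lower in 221 of 240 pairs that can be ranked; the 0.4 kcal/mol of a difference compares with 3.2 kcal/mol for a reaction energy on its own: at least double; whether the continuum model is right in itself, these counts do not say.

Carried over unchanged, this pair's difference would be off by 0.5 kcal/mol, within the 0.8 kcal/mol allowed; the isopropyl member stays the lower member, in the gas phase and in the conductor-like model of acetonitrile.

How often such an estimate holds was counted on some computed cases of the class; for further cases it may hold less often.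

With the geometries unchanged, a better level, ωB97M-V/def2-TZVP, gives gas-phase reaction energies of -32.3 kcal/mol for the propanoyl member and -32.2 kcal/mol for the isopropyl member. By those values the two reaction energies are too close to rank. In acetonitrile, by the same solvent shifts as above, they become -29.3 kcal/mol for the propanoyl member and -28.7 kcal/mol for the isopropyl member, so there the two reaction energies are too close to rank.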